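As drawn, the reaction is `C[C:9]([CH:7]=[CH2:6])=[CH2:2].C[C:8](c1ccccc1)=[S:4]>>C[C:9]1=[CH:7][CH2:6][S:4][C@@:8](C)(c2ccccc2)[CH2:2]1`. In the thiocarbonyl compound, C8 carries a methyl group and a phenyl ring and is doubly bonded to S4. In the diene, C9 carries a methyl group and stands between the methylene end C2 and C7; C7, which bears one hydrogen, is joined to the second methylene end, C6.

As drawn, from left to right, this step is a hetero-Diels-Alder reaction of a diene with a thiocarbonyl compound.

The drawn structures show what has to change. Two bonds form: C2-C8 closes on one side and C6-S4 closes on the other. In the same step, C8-S4 drops to a single bond, C2-C9 drops to a single bond, C7-C6 drops to a single bond, and C9-C7 rises to a double bond. In the calculated transition state, the reacting atoms form a ring of six atoms, and the arrangement is endo, with phenyl as the reference group.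

What, then, is the barrier of this saddle point? How far does the number move when the structures stay and the level of theory changes? How far does it move when the medium changes? And where does the step end?

Throughout this discussion, energies are given in electronic energy at ωB97M-V/def2-TZVP//B3LYP-D3(BJ)/def2-SVP in the gas phase and a barrier is counted from the separated molecules, unless something else is named. On that footing, the calculation arrives at a barrier of 12.2 kcal/mol above the separated molecules, in electronic energy at ωB97M-V/def2-TZVP//B3LYP-D3(BJ)/def2-SVP in the gas phase.

The same structures can be carried to other levels, and the comparison is best made side by side. Keeping the structures of the saddle point and of the minima on both sides as B3LYP-D3(BJ)/def2-SVP gave them, the barrier in electronic energy above the separated molecules in the gas phase is 6.1 kcal/mol at B3LYP-D3(BJ)/def2-SVP, 11.6 kcal/mol at M06-2X/def2-TZVP, 4.4 kcal/mol at PBE0-D3(BJ)/def2-SVP, 7.2 kcal/mol at PBE0-D3(BJ)/def2-TZVP and 12.2 kcal/mol at ωB97M-V/def2-TZVP. Three of these values can then be read as shifts from the level that supplied the geometries. Set against B3LYP-D3(BJ)/def2-SVP, M06-2X/def2-TZVP//B3LYP-D3(BJ)/def2-SVP raises the barrier, counted from the separated molecules, by 5.5 kcal/mol; both barriers are in electronic energy in the gas phase. The next shift has a sign of its own: set against B3LYP-D3(BJ)/def2-SVP, PBE0-D3(BJ)/def2-SVP//B3LYP-D3(BJ)/def2-SVP lowers the barrier, counted from the separated molecules, by 1.7 kcal/mol; both barriers are in electronic energy in the gas phase. The third concerns the remaining level in this comparison: set against B3LYP-D3(BJ)/def2-SVP, PBE0-D3(BJ)/def2-TZVP//B3LYP-D3(BJ)/def2-SVP raises the barrier, counted from the separated molecules, by 1.1 kcal/mol; both barriers are in electronic energy in the gas phase.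

The medium comes last, through four continuum treatments of two solvents. The barrier, counted from the separated molecules, moves by 0.7 kcal/mol on the way from the gas phase into a conductor-like polarizable continuum model of acetonitrile, at B3LYP-D3(BJ)/def2-SVP, in electronic energy: the two values count as about the same. The second treatment of that solvent gives a separate figure: the barrier, counted from the separated molecules, rises by 1.1 kcal/mol on the way from the gas phase into the SMD (solvation model based on density) continuum model of acetonitrile, at B3LYP-D3(BJ)/def2-SVP, in electronic energy. The other solvent is handled in the same two ways. The barrier, counted from the separated molecules, moves by 0.4 kcal/mol on the way from the gas phase into a conductor-like polarizable continuum model of toluene, at B3LYP-D3(BJ)/def2-SVP, in electronic energy: the two values count as about the same. Its second treatment completes the set: the barrier, counted from the separated molecules, rises by 1.4 kcal/mol on the way from the gas phase into the SMD (solvation model based on density) continuum model of toluene, at B3LYP-D3(BJ)/def2-SVP, in electronic energy.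

The step ends in the six-membered ring drawn on the right, with sulfur and C8 side by side in it. What energy separates the two ends of the path?

The step has a reaction energy of -26.7 kcal/mol between the minima at the two ends of the path, in electronic energy at B3LYP-D3(BJ)/def2-SVP in the gas phase.

The calculation finds a reaction energy of -32.0 kcal/mol between the minima at the two ends of the path, in electronic energy at ωB97M-V/def2-TZVP//B3LYP-D3(BJ)/def2-SVP in the gas phase.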